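Start at the reactant end of the path, where every bond is still as drawn on the left of this scheme: `c1ccc([CH:8]=[N+:7]=[N-:3])cc1.COC(=O)OC[C:9]#[CH:4]>>COC(=O)OC[C:9]1=[CH:4][N:3]=[N:7][C@H:8]1c1ccccc1`. As drawn, from left to right, this step is a 1,3-dipolar cycloaddition of a diazo compound to an alkyne. On the left sit two molecules. The diazo compound is a short chain of C8, N7 and N3, with a phenyl ring and one hydrogen on C8, a formal plus charge on N7 and a formal minus charge on N3. The alkyne has its triple bond between C9 and C4. C4 carries a single hydrogen, and C9 carries a methylene group tied through oxygen to the methyl carbonate.

Now read across to the right side and mark what has to be accounted for. Two bonds form, C8-C9 and N3-C4. Those two new bonds close a ring of five atoms: C8, C9, C4, N3 and N7. C8-N7 drops to a single bond, and C9-C4 drops to a double bond. The formal charges are gone on the right. C8 ends up as a ring carbon holding the phenyl ring and its hydrogen, with a stereocentre drawn there. The carbonate side chain stays on C9, and the drawing shows no bond changing inside it.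

That is the map, and a chemist planning this ring wants numbers on it. Unless something else is named, barriers are counted from the complex of the two partners and given in electronic energy, in the gas phase, at B3LYP-D3(BJ)/def2-SVP. The charges are IAO charges and the bond orders are of Wiberg's kind, in the IAO basis.

Put a finger on the two atom pairs that have to join, C8 with C9 and N3 with C4. 2% of the way along the stretch of the path in which the bonds change, the electronic energy at B3LYP-D3(BJ)/def2-SVP in the gas phase lies 10.6 kcal/mol above the complex of the two partners; C8-C9 measures 2.63 Å (bond order 0.06), N3-C4 measures 2.55 Å (0.06).

How high is the barrier? The climb comes out as a barrier of 18.8 kcal/mol in electronic energy above the complex of the two partners at B3LYP-D3(BJ)/def2-SVP in the gas phase. Beside it stands a barrier of 21.2 kcal/mol in electronic energy above the complex of the two partners at ωB97M-V/def2-TZVP//B3LYP-D3(BJ)/def2-SVP in the gas phase.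

Where does the transition state lie? The transition state lies at 32% of the stretch of the path in which the bonds change.

How long are C8-C9 and N3-C4 at that point? 32% of the way along the stretch of the path in which the bonds change, the electronic energy at B3LYP-D3(BJ)/def2-SVP in the gas phase lies 18.8 kcal/mol above the complex of the two partners; C8-C9 measures 2.27 Å (bond order 0.29), N3-C4 measures 2.25 Å (0.28).

How far have the two forming bonds come at the transition state? Early or late is judged here by the bond orders: on average the two forming bonds have come 27% of their way at the transition state (early under 40%, late over 60%), which makes it early; the place on the way, in per cent of the stretch, is a second measure. The path runs in one stage.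

Back to the same pairs, C8 with C9 and N3 with C4. 96% of the way along the stretch of the path in which the bonds change, the electronic energy at B3LYP-D3(BJ)/def2-SVP in the gas phase lies 35.8 kcal/mol below the complex of the two partners; C8-C9 measures 1.57 Å (bond order 0.96), N3-C4 measures 1.57 Å (0.99). From the point at 96% of that stretch the energy has 9.7 kcal/mol yet to fall to the minimum at the product end of the path. The calculation gives a -45.5 kcal/mol reaction energy in electronic energy between the minima at the two ends of the path at B3LYP-D3(BJ)/def2-SVP in the gas phase.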